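Both reactions start from the same partner, `C1CC1[CH:7]=[S:1]`, a cyclopropyl group on C7 of a carbon-sulfur double bond, and both close a six-membered ring with one sulfur atom in it. The methoxy reaction as drawn is `CO/[CH:4]=[CH:9]/[CH:5]=[CH2:8].C1CC1[CH:7]=[S:1]>>CO[C@H:4]1[CH:9]=[CH:5][CH2:8][C@H:7](C2CC2)[S:1]1`. Two bonds form in each reaction: C8-C7 forms and C4-S1 forms. Along the way C5-C9 rises to a double bond, C8-C5 drops to a single bond, C9-C4 drops to a single bond and C7-S1 drops to a single bond.

What changes is one group. The acetoxy member uses `CC(=O)O/[CH:4]=[CH:9]/[CH:5]=[CH2:8]` where the methoxy member uses `CO/[CH:4]=[CH:9]/[CH:5]=[CH2:8]`. In both, the group is attached to C4 through an oxygen atom, and C4 is itself an atom that takes on a new bond, the one to S1. The change therefore sits directly on a reacting atom. Beyond that oxygen, the methoxy group ends in a methyl group, and the acetoxy group carries a carbonyl with a methyl group on it.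

What does this swap do to the barrier? What happens at the bond that C4 makes, and what at the other end of the new ring? Where does each reaction end up?

Energies are given in electronic energy at ωB97M-V/def2-TZVP//B3LYP-D3(BJ)/def2-SVP in the gas phase and a barrier is counted from the separated molecules, unless something else is named. Each member's transition state is the exo one; the endo paths are not compared here. In the calculation, going from the methoxy member to the acetoxy member lowers the barrier in electronic energy above the separated molecules at ωB97M-V/def2-TZVP//B3LYP-D3(BJ)/def2-SVP in the gas phase by 1.2 kcal/mol, from 11.7 kcal/mol to 10.5 kcal/mol.

Now the two transition states. The group stands on C4. The bond to look at next is C4-S1, and for this one C4-S1 at the transition state of the methoxy member, 2.68 Å, is longer than that bond at the transition state of the acetoxy member, 2.53 Å. The other new bond is C8-C7: the methoxy member has C8-C7 at 2.19 Å at the transition state of the methoxy member, and the acetoxy member has C8-C7 at 2.22 Å at the transition state of the acetoxy member.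

By bond order is meant the Wiberg bond order in the IAO basis, at B3LYP-D3(BJ)/def2-SVP. How far have the two forming bonds come by this point? The mean share of their change in bond order that the two forming bonds have made at the transition state of the methoxy member, 31%, and that at the transition state of the acetoxy member, 34%, are about the same. On the position along the path, the transition state is early in both members. How evenly do the two forming bonds change? The synchronicity at the transition state of the acetoxy member, 0.92, is larger than that at the transition state of the methoxy member, 0.76.

Where does the step end? For the finished rings, the reaction energy in electronic energy between the separate, relaxed molecules of the two sides at ωB97M-V/def2-TZVP//B3LYP-D3(BJ)/def2-SVP in the gas phase for the methoxy member, -38.0 kcal/mol, is higher than that for the acetoxy member, -40.7 kcal/mol. For the two structures at the method used for the geometries, the barrier in electronic energy above the separated molecules at B3LYP-D3(BJ)/def2-SVP in the gas phase for the acetoxy member, 4.2 kcal/mol, is lower than that for the methoxy member, 5.7 kcal/mol.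

Does the C4-S1 distance at the transition state go along with the barrier here?

In this pair the lower barrier in electronic energy above the separated molecules at ωB97M-V/def2-TZVP//B3LYP-D3(BJ)/def2-SVP in the gas phase goes with the shorter C4-S1 distance at the transition state.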